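Bonds to make in `C[N-:3][N+:6]#[C:9]C(F)(F)F.Fc1c(F)c(F)c(C[C:2]#[CH:5])c(F)c1F>>C[n:3]1[n:6][c:9](C(F)(F)F)[cH:5][c:2]1Cc1c(F)c(F)c(F)c(F)c1F`: C9-C5 and N3-C2 form, tying the two ends of one molecule to the two alkyne carbons of the other, and no bond has to break outright. The drawn triple bonds C5-C2 and C9-N6 stay between the same atoms and become bonds of the new ring. The first molecule is an open chain of N3, N6 and C9 with formal charges as drawn: N3 has the minus charge and a methyl group, N6 has the plus charge and no substituent, and C9 carries a trifluoromethyl group. The second molecule is an alkyne. Its end carbon, C5, carries a hydrogen. C2 carries a methylene group, and that methylene links to a pentafluorophenyl ring, whose five fluorines stand on every ring carbon except the one bonded to the methylene. What is new in the product is a neutral ring of five atoms, N3, N6, C9, C5 and C2, with the formal charges gone; N3 now bears its methyl group and C2, C2 the methylene and N3, C5 its hydrogen and C9, and C9 the trifluoromethyl group and C5.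

For this reaction's class there is a card (the numbers of one class's reactions, counted together), made from 31 reactions that we computed ourselves; as drawn, each is a 1,3-dipolar cycloaddition of a nitrile imine to an alkyne; these reactions all pair a nitrile imine with a terminal alkyne; for each the path counted is the one that bonds the substituted carbon of the alkyne to the nitrogen end of the dipole; they have 17 to 23 non-hydrogen atoms in all. The level is ωB97M-V/def2-TZVP//B3LYP-D3(BJ)/def2-SVP in the gas phase, the energies are electronic, and a barrier counts from the separated molecules. Eight of ten barriers of the card lie between 1.7 kcal/mol and 7.0 kcal/mol; the median is 3.2 kcal/mol. On its own members, one left out at a time, the card's estimate errs by 2.1 kcal/mol on the mean and stays within two kcal/mol for 55% of them. The estimate for this reaction is 3.2 kcal/mol: the median of the members beside it. Computed, this reaction's barrier comes to 7.4 kcal/mol. Of the card's barriers eight in ten fill a range, and this one lies over its upper end. The estimate missed by 4.2 kcal/mol, too low; that is larger than the card's mean error of 2.1 kcal/mol. At the saddle point, C9-C5 measures 2.26 Å to 2.34 Å in eight of ten of the card's reactions, 2.30 Å by the card's estimate and 2.29 Å in the calculation; N3-C2 measures 2.55 Å to 2.81 Å in eight of ten of the card's reactions, 2.68 Å by the card's estimate and 2.54 Å in the calculation.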